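Look at the drawing first: `CC(=O)c1ccccc1-[c:8]1[n:7][n:2][n:4](C)[n:6]1>>CC(=O)c1ccccc1[C:8]#[N+:6][N-:4]C.[N:7]#[N:2]`. What sits on the reacting atoms? A methyl group sits on N4, while N2 and N7 carry no substituent. C8 carries a benzene ring, and the ring carbon next to that attachment bears an acetyl group. The five-membered ring runs C8, N7, N2, N4, N6 and back to C8. Which bonds must go? C8-N7 breaks and N4-N2 breaks. N7 and N2 leave as dinitrogen, while C8, N6 and N4 stay joined.

As drawn, from left to right, this step is a loss of dinitrogen from a 2,5-disubstituted tetrazole to a nitrile imine.

What can you make of this from the structures alone? The forecaster pictured a single pericyclic event opening a delocalised ring. That event should have a barrier in the range of thermal tetrazole fragmentations that need strong heating. The forecaster expected a close balance between the ring delocalisation lost and the dinitrogen triple bond gained. A nitrile imine carrying charge separation should be unstable enough to leave the electronic energy uphill.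

So how high is the barrier? Before we count, note that energies are given in electronic energy at ωB97M-V/def2-TZVP//B3LYP-D3(BJ)/def2-SVP in the gas phase, unless something else is named, and a barrier is counted from the reactant at its lowest located minimum. For this step the calculation arrives at a barrier of 52.4 kcal/mol in electronic energy above the reactant at its lowest located minimum at ωB97M-V/def2-TZVP//B3LYP-D3(BJ)/def2-SVP in the gas phase. The blind forecast of 39.0 kcal/mol for the barrier in electronic energy above the reactant at its lowest located minimum at ωB97M-V/def2-TZVP//B3LYP-D3(BJ)/def2-SVP in the gas phase lies 13.4 kcal/mol under the calculated value.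

Where else can the count begin? The minimum at the reactant end of the path is a starting point of its own, and from there you read a barrier of 51.9 kcal/mol in electronic energy above the minimum at the reactant end of the path at ωB97M-V/def2-TZVP//B3LYP-D3(BJ)/def2-SVP in the gas phase.

Now keep the geometries and change the method. Keeping the structures of the saddle point and of the minima on both sides as B3LYP-D3(BJ)/def2-SVP gave them, the barrier in electronic energy above the reactant at its lowest located minimum in the gas phase is 43.4 kcal/mol at B3LYP-D3(BJ)/def2-SVP, 50.9 kcal/mol at M06-2X/6-311+G(d,p), 52.4 kcal/mol at M06-2X/6-31G(d), 52.5 kcal/mol at ωB97X-D/6-311+G(d,p) and 52.4 kcal/mol at ωB97M-V/def2-TZVP. Take the shifts one at a time. Going from B3LYP-D3(BJ)/def2-SVP to M06-2X/6-311+G(d,p)//B3LYP-D3(BJ)/def2-SVP, in electronic energy in the gas phase, raises the barrier, counted from the reactant at its lowest located minimum, by 7.5 kcal/mol. Going from B3LYP-D3(BJ)/def2-SVP to M06-2X/6-31G(d)//B3LYP-D3(BJ)/def2-SVP, in electronic energy in the gas phase, raises the barrier, counted from the reactant at its lowest located minimum, by 9.0 kcal/mol. Going from B3LYP-D3(BJ)/def2-SVP to ωB97X-D/6-311+G(d,p)//B3LYP-D3(BJ)/def2-SVP, in electronic energy in the gas phase, raises the barrier, counted from the reactant at its lowest located minimum, by 9.1 kcal/mol.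

What happens when you surround the molecule with a continuum? Start with the two models of the first medium: going from the gas phase to a conductor-like polarizable continuum model of toluene at B3LYP-D3(BJ)/def2-SVP, in electronic energy, raises the barrier, counted from the reactant at its lowest located minimum, by 1.9 kcal/mol, and going from the gas phase to the SMD (solvation model based on density) continuum model of toluene at B3LYP-D3(BJ)/def2-SVP, in electronic energy, raises the barrier, counted from the reactant at its lowest located minimum, by 2.7 kcal/mol. Then take the two models of the second: going from the gas phase to a conductor-like polarizable continuum model of acetonitrile at B3LYP-D3(BJ)/def2-SVP, in electronic energy, raises the barrier, counted from the reactant at its lowest located minimum, by 3.3 kcal/mol, and going from the gas phase to the SMD (solvation model based on density) continuum model of acetonitrile at B3LYP-D3(BJ)/def2-SVP, in electronic energy, raises the barrier, counted from the reactant at its lowest located minimum, by 4.3 kcal/mol.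

Where does the step lead? The path closes with a reaction energy of 16.6 kcal/mol in electronic energy between the minima at the two ends of the path at B3LYP-D3(BJ)/def2-SVP in the gas phase. The step also has a reaction energy of 22.1 kcal/mol in electronic energy between the minima at the two ends of the path at ωB97M-V/def2-TZVP//B3LYP-D3(BJ)/def2-SVP in the gas phase. The two sides show a reaction energy of 24.5 kcal/mol in electronic energy between the separate, relaxed molecules of the two sides at ωB97M-V/def2-TZVP//B3LYP-D3(BJ)/def2-SVP in the gas phase. The blind forecast of 7.0 kcal/mol for the reaction energy in electronic energy between the separate, relaxed molecules of the two sides at ωB97M-V/def2-TZVP//B3LYP-D3(BJ)/def2-SVP in the gas phase lies 17.5 kcal/mol under the calculated value.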